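I start with the drawing. The fluoro member is `CS(=O)(=O)/[CH:4]=[CH:6]/[CH:2]=[CH2:7].FC[CH:5]=[O:8]>>CS(=O)(=O)[C@H:4]1[CH:6]=[CH:2][CH2:7][C@@H:5](CF)[O:8]1`. The 3-furyl member keeps the same diene and uses the aldehyde `[O:8]=[CH:5]Cc1ccoc1`. I note what stands where. The sulfonyl group sits on C4, at one end of the diene. C7, at the other end, carries only hydrogens. C5 is the aldehyde carbon, and O8 is its oxygen. Fluorine and the 3-furyl group each sit on the carbon attached to C5. That carbon gains no bond and loses none. The one change is therefore next to a reacting atom, though the group itself is on none.

Now the bonds. C7-C5 forms and C4-O8 forms, so a ring of six atoms closes. C5-O8 drops to a single bond. C7-C2 and C6-C4 drop to single bonds as well, and C2-C6 rises to a double bond.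

What does the change do? The forecaster reasoned that a more electron-poor C5 would lower the barrier. It reasoned that fluorine would pull electron density through the saturated carbon and make C5 a better acceptor. The forecaster thought the 3-furyl group would leave the aldehyde close to an ordinary alkyl aldehyde. It also expected the furyl ring to add a small penalty through its size. The forecaster concluded that the fluoro member should have the lower barrier. The forecaster guessed a figure for the gap as well.

I turn to the energies. The setting, unless another is named: electronic energy, ωB97M-V/def2-TZVP//B3LYP-D3(BJ)/def2-SVP, the gas phase, with a barrier measured from the separated molecules. The blind forecast that the fluoro member would have the lower barrier holds: the barrier in electronic energy above the separated molecules at ωB97M-V/def2-TZVP//B3LYP-D3(BJ)/def2-SVP in the gas phase for the fluoro member, 22.7 kcal/mol, is lower than that for the 3-furyl member, 24.5 kcal/mol. For the size of the gap, the blind forecast of 2.0 kcal/mol for the gap by which the fluoro member would lie below the other, both barriers taken in electronic energy above the separated molecules at ωB97M-V/def2-TZVP//B3LYP-D3(BJ)/def2-SVP in the gas phase, came out 0.2 kcal/mol too large, which counts as a hit. The barrier in electronic energy above the separated molecules at ωB97M-V/def2-TZVP//B3LYP-D3(BJ)/def2-SVP in the gas phase of the fluoro member lies 1.8 kcal/mol below that of the 3-furyl member.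

Next I go to the transition states. By bond order is meant the Wiberg bond order in the IAO basis, at B3LYP-D3(BJ)/def2-SVP. The changed group stands next to C5. The bond to ask about is C7-C5, and then its partner C4-O8. The two members are about the same in the C7-C5 distance, the C4-O8 distance, the share of its change in bond order that C7-C5 has made and the share of its change in bond order that C4-O8 has made, all at the transition state.

I take each member on its own now. At the transition state of the 3-furyl member, C7-C5 is further along than C4-O8. At the transition state of the fluoro member, C4-O8 is less advanced than C7-C5. As for the place on the path, the transition state is central in both members.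

Where does the step end? The reaction energy in electronic energy between the separate, relaxed molecules of the two sides at ωB97M-V/def2-TZVP//B3LYP-D3(BJ)/def2-SVP in the gas phase for the fluoro member, -30.1 kcal/mol, is lower than that for the 3-furyl member, -28.0 kcal/mol.

One last check on the barriers. The fluoro member has a 15.3 kcal/mol barrier in electronic energy above the separated molecules at B3LYP-D3(BJ)/def2-SVP in the gas phase for the fluoro member. The 3-furyl member has a 16.3 kcal/mol barrier in electronic energy above the separated molecules at B3LYP-D3(BJ)/def2-SVP in the gas phase for the 3-furyl member.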